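`C[C:7](=[S:2])[O:1][c:3]1ccc(-c2ccco2)cc1`

C7 in the thiono compound `C[C:7](=[S:2])[O:1][c:3]1ccc(-c2ccco2)cc1` is bonded to three neighbours: the carbon of a methyl group, S2 through a double bond and O1 through a single bond. O1 bears the aryl group through C3, a ring carbon of a benzene ring. The two ring carbons next to C3 carry only hydrogen, and the ring position opposite C3 carries a furan ring, joined through the furan carbon next to the furan oxygen. S2 is bonded to C7 alone in this structure, and a chain of S2, C7, O1 and C3 runs from the sulfur to the ring. The reaction as drawn is `C[C:7](=[S:2])[O:1][c:3]1ccc(-c2ccco2)cc1>>C[C:7]([S:2][c:3]1ccc(-c2ccco2)cc1)=[O:1]`. The step drawn here, read from left to right, is a 1,3 shift of an aryl group from oxygen to sulfur in O-aryl thiono compounds. In the product the aryl group stands on S2, and the methyl group stays on C7. C3-S2 is the new bond and C3-O1 breaks. O1-C7 rises to a double bond, and C7-S2 drops to a single bond. The furan ring and the methyl group take part in none of these changes as drawn. The drawing leaves open how high the path climbs and where on it the transition state stands.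

In what follows, the level is B3LYP-D3(BJ)/def2-SVP in the gas phase, the energies are given in electronic energy and a barrier is counted from the minimum at the reactant end of the path, unless something else is named. Further, bond orders are Wiberg bond orders in the IAO basis and charges are IAO charges. The atom to watch along the path is C3, with its bonds to O1 and S2: once 2% of the stretch of the path in which the bonds change lies behind, the electronic energy at B3LYP-D3(BJ)/def2-SVP in the gas phase has come to 16.0 kcal/mol above the minimum at the reactant end of the path; C3-S2 measures 2.59 Å (bond order 0.07), C3-O1 measures 1.46 Å (0.90). Where does the transition state lie? The transition state lies at 49% of the stretch of the path in which the bonds change. How high is it? The calculation gives a 41.8 kcal/mol barrier at B3LYP-D3(BJ)/def2-SVP in the gas phase, in electronic energy, above the minimum at the reactant end of the path. Beside it stands a 43.7 kcal/mol barrier at ωB97M-V/def2-TZVP//B3LYP-D3(BJ)/def2-SVP in the gas phase, in electronic energy, above the minimum at the reactant end of the path. What do C3-S2 and C3-O1 measure at that saddle point? Once 49% of the stretch of the path in which the bonds change lies behind, the electronic energy at B3LYP-D3(BJ)/def2-SVP in the gas phase has come to 41.8 kcal/mol above the minimum at the reactant end of the path; C3-S2 measures 2.29 Å (bond order 0.54), C3-O1 measures 1.87 Å (0.43). Does the transition state count as early or late? Early or late is judged here by the bond orders: on average the two forming and breaking bonds have come 54% of their way at the transition state (early under 40%, late over 60%), which makes it central; the place on the way, in per cent of the stretch, is a second measure. The path has a single stage. Towards the product side, the labels to read are again C3-S2 and C3-O1: once 96% of the stretch of the path in which the bonds change lies behind, the electronic energy at B3LYP-D3(BJ)/def2-SVP in the gas phase has come to 14.5 kcal/mol above the minimum at the reactant end of the path; C3-S2 measures 1.98 Å (bond order 0.94), C3-O1 measures 2.27 Å (0.04). From the point at 96% of that stretch the energy has 25.8 kcal/mol yet to fall to the minimum at the product end of the path. The step as drawn comes out with a reaction energy of -11.3 kcal/mol at B3LYP-D3(BJ)/def2-SVP in the gas phase, in electronic energy, between the minima at the two ends of the path.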